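`c1c[cH:8][n:2][n:3][cH:7]1.Cl[C:1]#[CH:9]`

Chlorine sits on C1 of the alkyne `[CH:9]#[C:1]Cl`, and hydrogen sits on its other end, C9. The second molecule, `c1c[cH:8][n:2][n:3][cH:7]1`, is a six-membered ring with two neighbouring nitrogens. In that ring C8 is bonded to N2 and C7 to N3, and each of these two carbons carries a hydrogen. The reaction as drawn is `c1c[cH:8][n:2][n:3][cH:7]1.Cl[C:1]#[CH:9]>>Cl[c:1]1[cH:8]cc[cH:7][cH:9]1.[N:3]#[N:2]`. Two carbon-carbon bonds form, C7-C9 and C8-C1. Two ring bonds break, C7-N3 and N2-C8. The atoms N2 and N3 end up in `N#N`, and C1, with its chlorine, and C9 become members of the ring of `Clc1ccccc1`. As drawn, from left to right, this step is a Diels-Alder reaction of a triazine or pyridazine with an alkyne in which dinitrogen leaves in the same kinetic step. From the saddle point the path followed at this level leads down to the aromatic ring and dinitrogen and passes the bicyclic adduct's geometry without stopping at a minimum.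

Two conventions apply to the numbers along this path. Unless something else is named, an energy here is an electronic energy at B3LYP-D3(BJ)/def2-SVP in the gas phase and a barrier is counted from the complex of the two partners. By bond order is meant the Wiberg bond order in the IAO basis, by charge the IAO charge.

The atoms to look at are C7 and C9, C8 and C1, and the ring neighbours N3 and N2. 1% into the stretch of the path in which the bonds change, the electronic energy at B3LYP-D3(BJ)/def2-SVP in the gas phase stands at 21.6 kcal/mol above the complex of the two partners; C7-C9 is 2.45 Å long (bond order 0.10), C8-C1 is 2.53 Å long (0.08), C7-N3 is 1.35 Å long (1.41), N2-C8 is 1.35 Å long (1.42).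

Where does the transition state lie? The transition state comes at 17% of the stretch of the path in which the bonds change. How high does the energy stand there? The calculation arrives at a barrier that comes to 31.7 kcal/mol in electronic energy above the complex of the two partners at B3LYP-D3(BJ)/def2-SVP in the gas phase. Recomputed on the same geometry, the step has a barrier that comes to 33.7 kcal/mol in electronic energy above the complex of the two partners at ωB97M-V/def2-TZVP//B3LYP-D3(BJ)/def2-SVP in the gas phase. How far have the bond changes come at this saddle point? Judged by how far the bond changes have come at the transition state, 20% on average (under 40% early, over 60% late), the transition state is early; the per cent of the stretch says where it lies on the way, which is another measure. Which of the two new bonds has come further there? C7-C9 and C8-C1 are about equally far along at the transition state. And which of the two ring bonds? At the transition state, C7-N3 and N2-C8 are about equally far along.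

Do the four bonds change all at once, or one pair after the other? Along the path C7-C9 and C8-C1 change together, and along the path C7-N3 and N2-C8 change together. How do the pairs stand to each other? Along the path C7-N3 lags behind C7-C9, and along the path C8-C1 changes before N2-C8. At what place in the stretch does each bond reach the middle of its change? C7-C9 has made half of its change by 31% of the stretch of the path in which the bonds change, and C8-C1 has made half of its change by 32% of that stretch. For the two ring bonds, C7-N3 has made half of its change by 64% of that stretch, and N2-C8 has made half of its change by 64% of that stretch. The path runs in two stages through a single transition state, with no minimum between them.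

Attention returns to C7-C9 and C8-C1, and to C7-N3 and N2-C8. 49% into the stretch of the path in which the bonds change, the electronic energy at B3LYP-D3(BJ)/def2-SVP in the gas phase stands at 18.1 kcal/mol below the complex of the two partners; C7-C9 is 1.59 Å long (bond order 0.96), C8-C1 is 1.57 Å long (0.96), C7-N3 is 1.53 Å long (0.91), N2-C8 is 1.52 Å long (0.91). From the point at 49% of that stretch the energy has 86.8 kcal/mol yet to fall to the minimum at the product end of the path. The whole path has a reaction energy that comes to -104.9 kcal/mol in electronic energy between the minima at the two ends of the path at B3LYP-D3(BJ)/def2-SVP in the gas phase.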